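Look at the two molecules before anything else. The diene `[CH2:8]=[CH:2]/[CH:9]=[CH:6]/Cl` carries a chlorine on its terminal carbon C6, while its other end, C8, is a plain methylene. The quinone `O=C1[CH:4]=[CH:1]C(=O)C(Cl)=C1` has two ring double bonds; the one that reacts, C4-C1, bears only hydrogens and has a carbonyl group on either side, and the second chlorine stands on the other double bond of the ring. What has to happen? C8-C4 forms and C6-C1 forms, and the reacting atoms make a ring of six atoms at an exo transition state. C8-C2 drops to a single bond, C9-C6 drops to a single bond, C4-C1 drops to a single bond, and C2-C9 rises to a double bond.

How high would you put the barrier from the drawing alone? The forecaster reasoned that the two carbonyl groups pull electron density out of the reacting double bond, so the step should be facile. It thought that the chlorine at the diene terminus would take away some reactivity, and that the exo arrangement should add a further cost. For the reaction energy the forecaster argued that trading two pi bonds for two sigma bonds should release energy, and it expected the loss of quinone conjugation to trim that release.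

Now you need a convention: barriers are counted from the separated molecules; unless something else is named they are given in electronic energy, in the gas phase, at ωB97M-V/def2-TZVP//B3LYP-D3(BJ)/def2-SVP. For this saddle point the calculation gives a barrier of 17.0 kcal/mol in electronic energy above the separated molecules at ωB97M-V/def2-TZVP//B3LYP-D3(BJ)/def2-SVP in the gas phase. On the barrier, the blind forecast of 18.0 kcal/mol for the barrier in electronic energy above the separated molecules at ωB97M-V/def2-TZVP//B3LYP-D3(BJ)/def2-SVP in the gas phase lies 1.0 kcal/mol over the calculated value and counts as a hit. The product side comes out with a -45.3 kcal/mol reaction energy in electronic energy between the separate, relaxed molecules of the two sides at ωB97M-V/def2-TZVP//B3LYP-D3(BJ)/def2-SVP in the gas phase. The blind forecast of -32.0 kcal/mol for the reaction energy in electronic energy between the separate, relaxed molecules of the two sides at ωB97M-V/def2-TZVP//B3LYP-D3(BJ)/def2-SVP in the gas phase lies 13.3 kcal/mol over the calculated value.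

Is that the only number you may call the barrier? Walk with me through the kinds of energy. Zero-point energy is the vibrational energy that a molecule keeps even in its lowest vibrational state. With it included you get a barrier of 18.7 kcal/mol in electronic energy with zero-point energy above the separated molecules at ωB97M-V/def2-TZVP//B3LYP-D3(BJ)/def2-SVP in the gas phase. Next comes a barrier of 17.9 kcal/mol in enthalpy above the separated molecules at ωB97M-V/def2-TZVP//B3LYP-D3(BJ)/def2-SVP in the gas phase. The free energy is another matter: going from electronic energy to free energy (harmonic, 1 atm) at B3LYP-D3(BJ)/def2-SVP in the gas phase raises the barrier, counted from the separated molecules, by 15.3 kcal/mol. The result is a barrier of 32.3 kcal/mol in free energy (harmonic, 1 atm) above the separated molecules at ωB97M-V/def2-TZVP//B3LYP-D3(BJ)/def2-SVP in the gas phase. Treat the low modes differently and you have a barrier of 33.0 kcal/mol in free energy (low modes after Grimme, 1 atm) above the separated molecules at ωB97M-V/def2-TZVP//B3LYP-D3(BJ)/def2-SVP in the gas phase. Change the standard state of the harmonic value and you find a barrier of 30.4 kcal/mol in free energy (harmonic, 1 M) above the separated molecules at ωB97M-V/def2-TZVP//B3LYP-D3(BJ)/def2-SVP in the gas phase.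

What do other levels say on the same geometries? Side by side, the barrier in electronic energy above the separated molecules in the gas phase, always with the saddle point and the minima on both sides as optimised at B3LYP-D3(BJ)/def2-SVP, comes to 9.6 kcal/mol at B3LYP-D3(BJ)/def2-SVP, 9.8 kcal/mol at B3LYP-D3(BJ)/6-31G(d), 13.6 kcal/mol at B3LYP-D3(BJ)/def2-TZVP, 10.7 kcal/mol at PBE0-D3(BJ)/def2-TZVP and 17.0 kcal/mol at ωB97M-V/def2-TZVP. Against the geometry's own level, in electronic energy in the gas phase, the change from B3LYP-D3(BJ)/def2-SVP to B3LYP-D3(BJ)/def2-TZVP//B3LYP-D3(BJ)/def2-SVP raises the barrier, counted from the separated molecules, by 4.0 kcal/mol. With the other functional, in electronic energy in the gas phase, the change from B3LYP-D3(BJ)/def2-SVP to PBE0-D3(BJ)/def2-TZVP//B3LYP-D3(BJ)/def2-SVP raises the barrier, counted from the separated molecules, by 1.1 kcal/mol.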